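The question: for the step `C[C:5](C)=[S+:3][O-:7].C[C:6]#[C:1]C(F)(F)F>>C[C:5]1(C)[S:3][O:7][C:6](C)=[C:1]1C(F)(F)F`, what is the barrier, how long are the two forming bonds at the transition state, and where on the path does that transition state stand?

The forecaster could see the structures, the bonds that change, the level of theory and the medium; it could see no number of the calculation. The step drawn here, read from left to right, is a 1,3-dipolar cycloaddition of a sulfine (a thiocarbonyl oxide) to an alkyne. Partner A is `C[C:5](C)=[S+:3][O-:7]`, which bears S3, C5 and O7, and partner B is `C[C:6]#[C:1]C(F)(F)F`, which bears C1 and C6. In partner A, S3 stands between C5 and O7, and C5 bears two methyl groups. In partner B, C1 carries the trifluoromethyl group and C6 a methyl group, and the two are joined by a triple bond. In the product C5-C1 and O7-C6 are new bonds, and a ring of five atoms closes through C5, S3, O7, C6 and C1. C5-S3 drops to a single bond, and C1-C6 is drawn as a double bond there.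

From these structures the forecaster reasoned that alkynes should be poorer partners than alkenes because the in-plane pi system would have to bend. It expected the two methyl groups on C5 to stand in the way of the approach. Against that, the forecaster reasoned that the trifluoromethyl group would make C1 electrophilic, which is probably mistaken, since that group normally makes the far carbon, C6, the electrophilic end. The forecaster argued that C1 would then pair well with the carbon end of partner A, and that O7 would pair with C6. The forecaster assumed that the entropic cost of ordering the two partners would be largely paid in the complex. It concluded with a single figure for the free-energy barrier above that complex.

The forecaster judged that the two forming bonds would be unequal in length. It reasoned that C5-C1 would be the longer of the two because carbon-carbon bonds should form at longer distances than carbon-oxygen bonds and C5 should be hard to reach. It expected O7-C6 to be the more advanced bond, driven by the polarization between the oxygen of partner A and the alkyne carbon remote from the trifluoromethyl group. The forecaster concluded that the transition state would be central because the ring formation should be exergonic and the bond making incomplete.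

The calculation locates a saddle point with a single imaginary frequency of 393i cm-1, and along the path the bonds change in one stage. What follows is free energy (harmonic, 1 M) at ωB97M-V/def2-TZVP on geometries from B3LYP-D3(BJ)/def2-SVP in the gas phase wherever nothing else is named, with each barrier counted from the complex of the two partners. The saddle point lies at an 8.8 kcal/mol barrier in electronic energy above the separated molecules at B3LYP-D3(BJ)/def2-SVP in the gas phase. Then comes a 30.1 kcal/mol barrier in free energy (harmonic, 1 M) above the complex of the two partners at ωB97M-V/def2-TZVP//B3LYP-D3(BJ)/def2-SVP in the gas phase. The blind forecast of 23.0 kcal/mol for the barrier in free energy (harmonic, 1 M) above the complex of the two partners at ωB97M-V/def2-TZVP//B3LYP-D3(BJ)/def2-SVP in the gas phase came out 7.1 kcal/mol too low.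

On the cost of deformation, the electronic distortion energy of partner A at B3LYP-D3(BJ)/def2-SVP in the gas phase, 14.0 kcal/mol, and that of partner B, 13.5 kcal/mol, are about the same. Set against this stands an electronic interaction energy of -18.8 kcal/mol between the two distorted partners at the transition state at B3LYP-D3(BJ)/def2-SVP in the gas phase. The step as a whole comes to a reaction energy of -38.4 kcal/mol in free energy (harmonic, 1 M) between the minima at the two ends of the path at ωB97M-V/def2-TZVP//B3LYP-D3(BJ)/def2-SVP in the gas phase.

Now the geometry. The optimised structure of the transition state has a C5-C1 distance of 2.32 Å at the transition state. The forecast of 2.30 Å for C5-C1 came out 0.02 Å too short, which counts as a hit. On the oxygen side stands an O7-C6 distance of 2.09 Å. The forecast of 2.05 Å for O7-C6 came out 0.04 Å too short, which counts as a hit. The finished ring has a C5-C1 distance of 1.53 Å at the product end of the path and an O7-C6 distance of 1.35 Å.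

How far have the bonds come? The charges are IAO charges and the bond orders are of Wiberg's kind, in the IAO basis, at B3LYP-D3(BJ)/def2-SVP. The two forming bonds appear as C5-C1 with a bond order of 0.29 at the transition state and O7-C6 with a bond order of 0.31. The bonds within the partners appear as C5-S3 with a bond order of 1.33, C1-C6 with a bond order of 2.37 and S3-O7 with a bond order of 1.13. C5-C1 stands at 30% of its change in bond order, and O7-C6 stands at 29% of its change in bond order. On average the two forming bonds stand at 29% of their change in bond order. The blind forecast that the transition state would be central does not hold: the transition state is early.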